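`C[O:2][C@H:6](N)[C:7](C)(C)[OH:8]`

The bonds to be made are C7-O2 and C6-O8, and the bonds to be broken are C7-O8 and C6-O2, all in the step `C[O:2][C@H:6](N)[C:7](C)(C)[OH:8]>>C[O:2][C:7](C)(C)[C@H:6](N)[OH:8]`. This step is classed by the bonds that change in it: two carbon-oxygen bonds form and two carbon-oxygen bonds break; the other members are steps that start from one molecule, taken from two public data sets and computed anew, that share this pattern. Membership goes by the changing bonds and by which of them share an atom, not by what else the molecule bears; the largest member has 9 non-hydrogen atoms.

What is the starting molecule? It is an open chain built on two bonded carbons, C6 and C7. C6 carries a methoxy group through O2, an amino group and one hydrogen, which puts an oxygen and a nitrogen on the same carbon. C7 carries two methyl groups and a hydroxyl group through O8, and it bears no hydrogen.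

Which atoms make up the reacting set? There are four: the carbons C6 and C7 and the oxygens O2 and O8.

What shape do these atoms take at the saddle point? C6, O2, C7 and O8 form a ring of four atoms there.

What is new in the product? The methoxy group now stands on C7, next to the two methyl groups, and the hydroxyl group stands on C6, next to the amino group and the hydrogen.

On geometries from B3LYP-D3(BJ)/def2-SVP throughout: electronic energies in the gas phase, with barriers from the minimum at the reactant end of the path. +3.8 kcal/mol: by so much this step's barrier moves from B3LYP-D3(BJ)/def2-SVP, 79.9 kcal/mol, to ωB97M-V/def2-TZVP, 83.7 kcal/mol. For that change the class's median is +3.4 kcal/mol over 127 steps computed alike; eight of ten lie between +0.9 kcal/mol and +5.3 kcal/mol; this step lies inside that span. What to allow for on a next step of this class computed alike: 2.5 kcal/mol around the barrier at B3LYP-D3(BJ)/def2-SVP with the class's median added, as in eight of ten or more of these steps. Taken as it is, this step's barrier at B3LYP-D3(BJ)/def2-SVP misses the one at ωB97M-V/def2-TZVP by 3.8 kcal/mol; with the median added the sum reads 83.3 kcal/mol and misses by 0.4 kcal/mol: within the allowance. This step is one of the 127 steps counted.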